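`C1COC([C:3]2(C3OCCO3)[N:7]=[N:9][CH2:1][S:8]2)O1`

The bonds that have to go are C1-N9 and N7-C3, and no bond has to be made between atoms that start apart: `C1COC([C:3]2(C3OCCO3)[N:7]=[N:9][CH2:1][S:8]2)O1>>C1COC([C-:3](C2OCCO2)[S+:8]=[CH2:1])O1.[N:7]#[N:9]`.

As drawn, from left to right, this step is a loss of dinitrogen from a 2,5-dihydro-1,3,4-thiadiazole to a reactive thiocarbonyl ylide, which goes on to a thiirane in the Barton-Kellogg olefination.

The reactant is a five-membered ring of C3, N7, N9, C1 and S8, with a double bond between N7 and N9 and with S8 joined to both ring carbons. C1 is a methylene carbon, carrying two hydrogens and bonded to N9 and S8. C3 carries no hydrogen: its four bonds go to N7, S8 and two identical substituents. Each substituent is a five-membered ring of three carbons and two oxygens, attached to C3 through the carbon that stands between those two oxygens.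

One product is dinitrogen, made up of N7 and N9, and the N7-N9 bond rises to a triple bond. The other product is an open chain of C1, S8 and C3. The C1-S8 bond rises to a double bond, which puts a methylene end on sulfur. This chain carries formal charges, plus on S8 and minus on C3, and C3 has three bonds in it: one to S8 and one to each substituent. The reactant and dinitrogen carry no formal charge.

A solvent model enters by single points alone, on the geometries optimised in the gas phase; the zero of every barrier is the reactant at its lowest located minimum; one level serves throughout, B3LYP-D3(BJ)/def2-SVP, and the energies are electronic. For this step a barrier of 33.5 kcal/mol in a conductor-like polarizable continuum model of acetonitrile stands beside one of 34.6 kcal/mol in the SMD (solvation model based on density) continuum model of acetonitrile; the shift with the change of model is +1.1 kcal/mol. Looking at all 33 counted steps of this class, the barrier shifts by a median of +0.9 kcal/mol, in eight of ten steps by +0.4 kcal/mol to +1.2 kcal/mol; this step belongs to those counted and lies within that span. Turning to a further step of this class, the barrier in the SMD model of acetonitrile is estimated as the one in the conductor-like model of acetonitrile plus 0.9 kcal/mol, plus or minus 0.5 kcal/mol, the span's greatest distance from the median; the margin is as wide as the shift scatters in the class and says nothing of a model's accuracy; at 0.5 kcal/mol the margin is over half of the median's 0.9 kcal/mol: the rule says which way the barrier shifts rather than how far. Worked through for this step, 33.5 kcal/mol plus 0.9 kcal/mol equals 34.4 kcal/mol; the barrier computed in the SMD model of acetonitrile is 34.6 kcal/mol; the gap, 0.2 kcal/mol, lies inside the margin; with nothing added the gap would be 1.1 kcal/mol.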